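Which groups sit on or next to the reacting atoms in `C[C@]1([Si](C)(C)C)C[C@H:8]2[CH:4]=[N:3][C@@H:1]1[N:5]=[N:2]2>>C[C@]1([Si](C)(C)C)C[CH:8]=[CH:4][N:3]=[CH:1]1.[N:2]#[N:5]`? C1 and C8 each carry one hydrogen. Beside C1 stands a ring carbon bearing a methyl group and a trimethylsilyl group, and beside C8 stands a methylene carbon, which is bonded in turn to that substituted carbon.

The step drawn here, read from left to right, is a retro-Diels-Alder loss of dinitrogen from the bicyclic adduct of an azine and an alkene.

What is each molecule? The reactant `C[C@]1([Si](C)(C)C)C[C@H:8]2[CH:4]=[N:3][C@@H:1]1[N:5]=[N:2]2` is a bicycle with C1 and C8 as its bridgeheads. Three bridges of two atoms each join them: N5 and N2 with a double bond between them, N3 and C4 with a double bond between them, and the substituted carbon with the methylene carbon. On the other side stand `C[C@@]1([Si](C)(C)C)C=NC=CC1`, a six-membered ring holding one nitrogen, and dinitrogen, `N#N`.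

Which bonds are gone? C8-N2 breaks, and N5-C1 breaks. Both nitrogens leave the bicycle as one molecule.

What is new on the product side? N2-N5, drawn double in the reactant, is the triple bond of dinitrogen. In the ring, C8-C4 rises to a double bond, C1-N3 rises to a double bond, and N3-C4 drops to a single bond.

The geometries come from B3LYP-D3(BJ)/def2-SVP and stay the same at both levels; the comparison is of electronic energies in the gas phase; reaction energies are differences between the separate, relaxed molecules of the two sides. The reaction energy of this step is -31.5 kcal/mol at B3LYP-D3(BJ)/def2-SVP, -34.8 kcal/mol at ωB97M-V/def2-TZVP; that is a shift of -3.3 kcal/mol. Over 538 counted steps of this class, the same change of level shifts the reaction energy by -3.1 kcal/mol in the median, by -3.6 kcal/mol to -2.4 kcal/mol in eight of ten; this step is among those counted and lies inside that span. For a further step of this class, take 3.1 kcal/mol off the value at B3LYP-D3(BJ)/def2-SVP, and the result estimates its reaction energy at ωB97M-V/def2-TZVP, usually to within 0.7 kcal/mol (how far the span above reaches from its median); it is the shift's spread that the margin measures: how near either level comes to the true value is another matter. Worked on this step, -31.5 kcal/mol less 3.1 kcal/mol makes -34.6 kcal/mol, where ωB97M-V/def2-TZVP gives -34.8 kcal/mol, a gap of 0.2 kcal/mol, inside the margin.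

How often such an estimate holds was counted on some computed cases of the class; for further cases it may hold less often.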